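Notes to self: start at the reactant end of the path, before any bond has started to change. The whole step as drawn is `ClC(Cl)(Cl)[C:9](=[NH:4])[O:7][CH2:6]/[CH:5]=[CH:2]/c1ccccc1>>ClC(Cl)(Cl)[C:9]([NH:4][C@H:2](c1ccccc1)[CH:5]=[CH2:6])=[O:7]`. As drawn, from left to right, this step is a [3,3]-sigmatropic rearrangement of an allylic imidate to an amide (the Overman type).

The reactant, `[NH:4]=[C:9]([O:7][CH2:6]/[CH:5]=[CH:2]/c1ccccc1)C(Cl)(Cl)Cl`, is one open chain with a trichloromethyl group at one end and a phenyl group at the other. Walk along it from the trichloromethyl end. C9 carries that group, a double bond to N4 and a single bond to O7. N4 bears one hydrogen. O7 links C9 to C6, a methylene carbon. C6 is bonded to C5, and C5-C2 is the alkene of the allylic part, drawn trans, with one hydrogen on C5 and one on C2. C2 also carries the phenyl group.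

The product, `[CH2:6]=[CH:5][C@H:2]([NH:4][C:9](=[O:7])C(Cl)(Cl)Cl)c1ccccc1`, has the same atoms joined differently. C9 still carries the trichloromethyl group, but its double bond now goes to O7, and N4 is the amide nitrogen, with its one hydrogen, bonded to C9 and to C2. C2 now holds four different groups: hydrogen, phenyl, N4 and C5. It is drawn as a stereocentre with one defined configuration. C5 and C6 make up a vinyl group, and C6 is a methylene end again.

So, bond by bond. N4-C2 forms. O7-C6 breaks. C9-O7 rises to a double bond, and C6-C5 rises to a double bond. N4-C9 drops to a single bond, and C5-C2 drops to a single bond.

What the reacting atoms bear: the carbon taking the new bond, C2, has the phenyl group on it. The carbon giving up oxygen, C6, has two hydrogens and no other group. C5, between them, has one hydrogen. The trichloromethyl group sits on C9, which is bonded to both heteroatoms, N4 and O7.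

At the saddle point N4, C9, O7, C6, C5 and C2 form a ring of six atoms, a chair.

How far have N4-C2 and O7-C6 come at that saddle point, and where does that stand among steps of the same class?

Energies are electronic, at B3LYP-D3(BJ)/def2-SVP in the gas phase, counted from the minimum at the reactant end of the path; how far a bond has come means the share made of its change in Wiberg bond order between the path's two ends. The step has a barrier of 28.5 kcal/mol and a reaction energy of -13.4 kcal/mol. The saddle point in numbers: N4-C2 2.26 Å (bond order 0.26) and O7-C6 2.06 Å (bond order 0.31). At the saddle point the two forming and breaking bonds have come 46% of their way on the mean; its class, 90 steps computed alike, has a median of 45%, with eight of ten from 43% to 48%: this step lies inside that span. These steps split at their median reaction energy, -19.1 kcal/mol: the more downhill half has its saddle points at a median of 45%, the other half at 46%: within a point of each other: in this class the two halves do not part; this step is of the less downhill half. Three classes computed alike, in the order of their median reaction energies, each with that median and with the median of how far the bonds have come at its saddle points: 223 steps of the kind a 1,3-dipolar cycloaddition of a nitrone to an alkyne: -43.3 kcal/mol, 31%; this step's own class, 90 steps: -19.1 kcal/mol, 45%; 509 steps of the kind a Cope rearrangement: -2.0 kcal/mol, 49%. Of every 100 steps of this step's class 0 have the bond in N4-C2's place further along at the saddle point, 92 the one in O7-C6's place, and in 8 the two are level or no call can be made; in this step O7-C6 is the further along. Within 3 points of the median of this step's class: there lie eight of ten or more of its steps, and so much a next step of the class has to allow for.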